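A: Take the reaction as drawn, `COC[C@@H:7]([CH:3]=[CH2:8])[N+:5](C)(C)[O-:6]>>COC/[CH:7]=[CH:3]\[CH2:8][O:6][N:5](C)C`. On the left, C7 carries a methoxymethyl group, a vinyl group made of C3 and C8, and the positively charged nitrogen N5. That nitrogen also bears two methyl groups and the negatively charged oxygen O6.

B: And on the right?

A: N5 keeps its two methyl groups and O6, and O6 is now bonded to the methylene end C8 as well. The product carries no formal charges, and its double bond joins C3 to C7 with cis geometry.

B: So which bonds change?

A: C8-O6 forms and C7-N5 breaks. C3-C7 rises to a double bond, and C8-C3 drops to a single bond.

A: The step drawn here, read from left to right, is a [2,3]-Meisenheimer rearrangement of an allylic amine oxide.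

B: What would one expect from the structures alone?

A: The forecaster pictured one concerted shift. It reasoned that the charges of the reactant would be quenched along the way. It expected an early transition state that was not strongly polarised. The forecaster argued that the cis geometry would add to the barrier.

B: And the energy of the whole step?

A: The forecaster judged the nitrogen-oxygen bond of the reactant to be weak and its charges unfavourable. It expected the trade for a carbon-oxygen bond and a neutral nitrogen to release energy, though it mistook the nitrogen-oxygen bond for the one given up: N5-O6 is kept, and it is C7-N5 that breaks.

B: Now the climb itself.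

A: The setting, unless another is named: electronic energy, ωB97M-V/def2-TZVP//B3LYP-D3(BJ)/def2-SVP, the gas phase, with a barrier measured from the reactant at its lowest located minimum. The calculation finds a barrier of 25.1 kcal/mol at ωB97M-V/def2-TZVP//B3LYP-D3(BJ)/def2-SVP in the gas phase, in electronic energy, above the reactant at its lowest located minimum. The blind forecast of 22.0 kcal/mol for the barrier in electronic energy above the reactant at its lowest located minimum at ωB97M-V/def2-TZVP//B3LYP-D3(BJ)/def2-SVP in the gas phase proved 3.1 kcal/mol too low.

B: What comes first beside the bare electronic energy?

A: Zero-point energy is the vibrational energy that a molecule keeps even in its lowest state. With that term included, the saddle point stands at a barrier of 23.5 kcal/mol at ωB97M-V/def2-TZVP//B3LYP-D3(BJ)/def2-SVP in the gas phase, in electronic energy with zero-point energy, above the reactant at its lowest located minimum.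

B: Enthalpy and free energy?

A: For enthalpy the step has a barrier of 23.4 kcal/mol at ωB97M-V/def2-TZVP//B3LYP-D3(BJ)/def2-SVP in the gas phase, in enthalpy, above the reactant at its lowest located minimum. Free energy brings a barrier of 23.7 kcal/mol at ωB97M-V/def2-TZVP//B3LYP-D3(BJ)/def2-SVP in the gas phase, in free energy (harmonic, 1 atm), above the reactant at its lowest located minimum.

B: And the low modes?

A: Treating them after Grimme yields a barrier of 23.6 kcal/mol at ωB97M-V/def2-TZVP//B3LYP-D3(BJ)/def2-SVP in the gas phase, in free energy (low modes after Grimme, 1 atm), above the reactant at its lowest located minimum.

B: The standard state?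

A: Changing it yields a barrier of 23.7 kcal/mol at ωB97M-V/def2-TZVP//B3LYP-D3(BJ)/def2-SVP in the gas phase, in free energy (harmonic, 1 M), above the reactant at its lowest located minimum and a barrier of 23.6 kcal/mol at ωB97M-V/def2-TZVP//B3LYP-D3(BJ)/def2-SVP in the gas phase, in free energy (low modes after Grimme, 1 M), above the reactant at its lowest located minimum.

B: Where does the step lead?

A: The path ends at a reaction energy of -12.6 kcal/mol at ωB97M-V/def2-TZVP//B3LYP-D3(BJ)/def2-SVP in the gas phase, in electronic energy, between the minima at the two ends of the path. Beside it stands a reaction energy of -15.1 kcal/mol at B3LYP-D3(BJ)/def2-SVP in the gas phase, in electronic energy, between the minima at the two ends of the path. The calculation also has a reaction energy of -10.4 kcal/mol at ωB97M-V/def2-TZVP//B3LYP-D3(BJ)/def2-SVP in the gas phase, in electronic energy, between the reactant and the product, each at its lowest located minimum. The blind forecast of -26.0 kcal/mol for the reaction energy in electronic energy between the reactant and the product, each at its lowest located minimum at ωB97M-V/def2-TZVP//B3LYP-D3(BJ)/def2-SVP in the gas phase proved 15.6 kcal/mol too low.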